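`c1cc(ccc1/C=[CH:5]/[C:4](=[O:2])[N:7]1[C@@H:6]([c:1]2cc(C)c(cc2)C)SC[CH2:3]1)OC`

We begin at the bond C4-N7, the axis of this whole story, with the carbonyl carbon C4 at one end and the ring nitrogen N7 at the other. Here is the molecule on our board: `c1cc(ccc1/C=[CH:5]/[C:4](=[O:2])[N:7]1[C@@H:6]([c:1]2cc(C)c(cc2)C)SC[CH2:3]1)OC`

The motion is a turn about the bond from carbon to nitrogen in a tertiary amide. On the nitrogen end we have a five-membered ring holding sulfur, with the methylene carbon C3 and the carbon C6 both bonded to N7, and C6 also carries a dimethylphenyl ring through C1. On the carbonyl end, C4 holds O2 and the alkene carbon C5, and the alkene leads on to a methoxyphenyl ring. We set a blind forecast beside the calculation. The energies and structures were taken from OrbMol v2 (a neural network potential).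

The forecaster, seeing only the drawing, traced the barrier to the loss of the nitrogen's donation into the carbonyl, with the acyl plane standing roughly perpendicular to the nitrogen's plane at the saddle and the nitrogen turning pyramidal. The forecaster then argued for a barrier below that of a simple dialkyl amide: the gas phase offered no polar medium to stabilise the charge-separated ground state, and the alkene at C5, pushed by the electron-rich methoxyphenyl ring, already fed the carbonyl in competition with the nitrogen. Sulfur on C6 was taken to withdraw slightly and let the nitrogen pyramidalise easily, while crowding from the aryl-bearing C6 strained the planar start, and twisting relieved some of that strain. For the end against the start, the forecaster judged C6 the bulkier neighbour, clashing with the vinyl carbon C5 at the start and facing the small O2 at the end, with the slim methylene C3 turned toward the vinyl group. The aryl ring was pictured sitting roughly perpendicular to the five-membered ring, its hydrogens perhaps touching the oxygen favourably, and that made the end modestly more stable. The axis was taken to be short in the planar amide and, with the resonance lost, to stretch to a nearly single-bond value at the saddle.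

We turn to the calculation and take the energies first. Energies are gas-phase electronic energy, measured from the starting minimum. We read off a climb of 11.4 kcal/mol to the saddle point. One starting conformer stands behind the barrier. The guess for the barrier, 14.5 kcal/mol, proved 3.1 kcal/mol too high. Counted from the start, the final form is 8.1 kcal/mol higher, and that leaves a barrier of 3.3 kcal/mol for the way back. The guess of -1.0 kcal/mol for end minus start turned out 9.1 kcal/mol too low.

Now we follow the atoms around the axis. C3 and C6 trade places: C3 is on the side of O2 in the starting form, C6 in the final form. At the top of the barrier the torsion O2-C4-N7-C3 comes to 69°; it is about 0° in the starting form and about 125° in the final form. At the top of the barrier the torsion angle O2-C4-N7-C6 comes to -52°; it is about -170° in the starting form and about -5° in the final form. At the top of the barrier C3 and C6 straddle the carbonyl plane and lean toward O2. C4-N7 passes from 1.37 Å through 1.45 Å at the top of the barrier to 1.40 Å. The guess of 1.44 Å for the axis at the transition state was 0.01 Å too short. The angle sum at N7 is 359° in the starting form, about 335° at the top of the barrier and 343° in the final form. C4-O2 moves from 1.22 Å in the starting form to 1.21 Å at the top of the barrier and to 1.21 Å in the final form, and C4-C5 measures 1.47 Å at the top of the barrier, against 1.49 Å in the starting form and 1.49 Å in the final form. A turn about C5-C4 comes with the motion, and C6-C1 turns as well on the way. The potential was trained to match ωB97M-V/def2-TZVPD. One last line goes under all of this on the board. Only one of the two paths over the top was followed.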